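Which bonds have to be made and broken in this reaction, and how high is its barrier: `CCO[C:5](=[O:9])[CH2:3][Si:4](C)(C)C>>CCO[C:5]([O:9][Si:4](C)(C)C)=[CH2:3]`?

Si4-O9 has to be made and Si4-C3 has to be broken. The step drawn here, read from left to right, is a 1,3-shift of a silyl group from carbon to oxygen.

Take the reactant as drawn. It is a neutral, open-chain ethyl ester, ethyl trimethylsilylacetate. C5 is the carbonyl carbon: it carries O9 through a double bond, an ethoxy group through that group's oxygen, and C3 through a single bond. O9 is bonded to C5 alone. C3 is a methylene carbon with two hydrogens, and its other two bonds go to C5 and to Si4. Si4 carries three methyl groups, and C3 is its fourth neighbour. C3 and O9 are both bonded to C5, so Si4 passes between two atoms that share a neighbour.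

Two further bonds change in the same step: C3-C5 rises to a double bond and C5-O9 drops to a single bond. The ethoxy group, the two hydrogens on C3 and the three methyl groups on Si4 stay where they are drawn. Neither side bears a formal charge, and the two molecules are isomers.

What is new in the product, `[CH2:3]=[C:5](OCC)[O:9][Si:4](C)(C)C`, is a silicon-oxygen bond and a terminal carbon-carbon double bond. C3 is now a methylene end, C5 bears two oxygens and the double bond, and O9 links C5 to Si4. The compound is a ketene silyl acetal.

Gas phase, electronic energies, barriers from the reactant at its lowest located minimum; the geometries come from B3LYP-D3(BJ)/def2-SVP. The barrier of this step: 40.2 kcal/mol at B3LYP/def2-SVP; 40.0 kcal/mol at B3LYP-D3(BJ)/def2-SVP; the move, -0.2 kcal/mol. Over 118 steps of the class, computed alike, that change has a median of +1.0 kcal/mol; its middle eight tenths run from -0.1 kcal/mol to +1.7 kcal/mol: this step lies under the lower end of that span. Add the class's median to a barrier at B3LYP/def2-SVP: in eight of ten or more of these steps the sum lay within 1.1 kcal/mol of the barrier at B3LYP-D3(BJ)/def2-SVP; on a next step of the class allow for as much. On this step itself 40.2 kcal/mol with the median added gives 41.2 kcal/mol, 1.2 kcal/mol from the 40.0 kcal/mol at B3LYP-D3(BJ)/def2-SVP: outside that allowance; without the median added the miss is 0.2 kcal/mol; this step is itself among the 118 steps counted.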